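What barrier does this step have in two kinds of calculation, where does it stand among the steps of its class, and what allowance does a next step of that class need?

In `C[C:3]#[N+:8][CH2-:1]` a methyl group sits on C3, the carbon at one end of the carbon-nitrogen triple bond, and N8 carries the formal positive charge. C1, joined to N8, is a methylene end with two hydrogens and the formal negative charge. In `C[C:7]#[C:6]c1cc(F)cc(F)c1` the triple bond C6-C7 has a methyl group on C7 and, on C6, a phenyl ring with a fluorine on each of its two meta positions. The product as drawn is `C[C:3]1=[N:8][CH2:1][C:7](C)=[C:6]1c1cc(F)cc(F)c1`.

The step drawn here, read from left to right, is a 1,3-dipolar cycloaddition of a nitrile ylide to an alkyne.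

C3 and C1 are the two ends of the ylide, with N8 between them, and C6 and C7 are the two neighbouring carbons of the alkyne. Two bonds form, C3-C6 and C1-C7: the methyl-bearing end of the ylide joins the aryl-bearing alkyne carbon, and the methylene end joins the methyl-bearing alkyne carbon. The new ring has five atoms, C3, N8, C1, C7 and C6. In it, C6-C7 is a double bond, the carbon-nitrogen bond at C3 is a double bond, C1 is a ring methylene, and the product carries no formal charges.

Counted from the complex of the two partners: electronic energies, gas phase, geometries from B3LYP-D3(BJ)/def2-SVP throughout. This step's barrier reads 12.5 kcal/mol at B3LYP/def2-SVP and 11.5 kcal/mol at B3LYP-D3(BJ)/def2-SVP, a move by -1.0 kcal/mol. Its class, 42 steps computed alike, has a median of -1.7 kcal/mol for that change, with eight of ten from -2.8 kcal/mol to -0.5 kcal/mol: this step lies inside that span. The rule to carry over to a next step of this class computed alike: barrier at B3LYP/def2-SVP plus the class's median gives the barrier at B3LYP-D3(BJ)/def2-SVP, within 1.2 kcal/mol for eight of ten or more of the steps counted. Taken as it is, this step's barrier at B3LYP/def2-SVP misses the one at B3LYP-D3(BJ)/def2-SVP by 1.0 kcal/mol; once the median is added the distance is 0.7 kcal/mol (the sum: 10.8 kcal/mol): within the allowance. This step belongs to the 42 steps counted.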